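`C[C:7]1=[CH:9][CH2:5][S:2](=O)(=O)[CH2:1][CH:6]=[C:10]1c1ccoc1>>C/[C:7]([CH:9]=[CH2:5])=[C:10](\c1ccoc1)[CH:6]=[CH2:1].O=[S:2]=O`

`C[C:7]1=[CH:9][CH2:5][S:2](=O)(=O)[CH2:1][CH:6]=[C:10]1C#N>>C/[C:7]([CH:9]=[CH2:5])=[C:10](\C#N)[CH:6]=[CH2:1].O=[S:2]=O`

Taken from left to right as drawn, the one reaction is a cheletropic loss of sulfur dioxide from a 2,7-dihydrothiepine 1,1-dioxide to a hexa-1,3,5-triene whose middle double bond is cis along the chain and so is the other.

What stays the same in the 3-furyl member and the cyano member is the job being done on the ring. On the left-hand side of each reaction stands one molecule, a seven-membered ring built from S2, C1, C6, C10, C7, C9 and C5, with two oxygens on S2 and a methyl group on C7. On the right-hand side stand two molecules: sulfur dioxide, which holds S2 and its two oxygens, and an open chain of six carbons in the sequence C5, C9, C7, C10, C6, C1.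

In both reactions, C5-S2 and C1-S2 break, and the ring is gone. Among the carbons, C5-C9 rises to a double bond, and so do C7-C10 and C6-C1. C9-C7 drops to a single bond, and so does C10-C6.

The one group that differs sits on C10: the 3-furyl group in the 3-furyl member, a cyano group in the cyano member. It is bonded to C10 on both sides of each reaction, directly on an atom whose bonds change. C10 has no bond to S2: the ring joins them through C6 and C1 one way round, and through C7, C9 and C5 the other.

What is compared throughout is the electronic reaction energy in the gas phase; both reaction energies are defined alike: the difference between the separate, relaxed molecules of the two sides, with the left-hand side subtracted; at neither level is a structure relaxed again: reactants and products stand as optimised at B3LYP-D3(BJ)/def2-SVP; which member has the lower, that is the more negative, reaction energy is said only for differences above 1.0 kcal/mol.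

At B3LYP-D3(BJ)/def2-SVP the reaction energy of the 3-furyl member is 16.8 kcal/mol and that of the cyano member 10.4 kcal/mol; the cyano member's reaction energy is the lower of the two, by 6.4 kcal/mol.

For the reaction energy at B3LYP-D3(BJ)/def2-TZVP the calculation returns 20.2 kcal/mol for the 3-furyl member and 14.1 kcal/mol for the cyano member; the difference comes to 6.1 kcal/mol, and the lower value belongs to the cyano member.

On paper, the cyano member's reaction forwards and the 3-furyl member's backwards add up to an exchange, whose energy is the cyano member's reaction energy less the 3-furyl member's.

From B3LYP-D3(BJ)/def2-SVP to B3LYP-D3(BJ)/def2-TZVP, +3.4 kcal/mol is the shift of the 3-furyl member's reaction energy and +3.7 kcal/mol that of the cyano member's; that takes the difference from -6.4 kcal/mol to -6.1 kcal/mol: a change of 0.3 kcal/mol.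

The count for this class covers 128 pairs built from 92 reactions: a pair's difference changes by a median of 0.4 kcal/mol, against 3.4 kcal/mol for a reaction energy alone, both as sizes; in eight pairs out of ten the change is 0.8 kcal/mol or less; a lower member can be named at B3LYP-D3(BJ)/def2-SVP in 82 pairs: at B3LYP-D3(BJ)/def2-TZVP the same member is lower in 71, the other in none, and the call is too close in 11; that count includes this pair.

If the pair is a new one of this class, take the difference as it stands at B3LYP-D3(BJ)/def2-SVP and use that value at B3LYP-D3(BJ)/def2-TZVP: eight pairs out of ten stay within 0.8 kcal/mol; the ranking is kept in 71 of 82 ranked pairs; for a single reaction energy the median shift is 3.4 kcal/mol, two times the difference's 0.4 kcal/mol or more; whether either level is right in itself, these counts do not say.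

This pair: a change of 0.3 kcal/mol in the difference, within the 0.8 kcal/mol that covers eight pairs in ten; the ranking is the same both times: the cyano member lies lower at B3LYP-D3(BJ)/def2-SVP and at B3LYP-D3(BJ)/def2-TZVP.

How often such an estimate holds was counted on some computed cases of the class; for further cases it may hold less often.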